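How far can someone get with this transition state from the drawn structures alone, and how far off does that leave them?

Let us begin with what the forecaster could see: the drawn structures, the bonds that change, the level and the medium. Every number of the calculation stayed out of its sight. So read the reaction the way it did, from left to right: `CC(=O)[CH:6]=[N+:3]=[N-:9].CCC(=O)[C:8](C)=[CH2:2]>>CCC(=O)[C@:8]1(C)[C@@H:6](C(C)=O)[N:3]=[N:9][CH2:2]1`.

As drawn, from left to right, this step is a 1,3-dipolar cycloaddition of a diazo compound to an alkene. Partner A is `CC(=O)[CH:6]=[N+:3]=[N-:9]`, which bears N3, C6 and N9, and partner B is `[CH2:2]=[C:8](C)C(=O)CC`, which bears C2 and C8.

Now read the drawing with me. In partner A, C6 carries an acetyl group and one hydrogen, and N9 is the terminal nitrogen, with N3 between them. In partner B, C8 carries a methyl group and a propanoyl group, and C2 is a bare methylene end. Two new bonds form, C6-C8 and N9-C2, and a five-membered ring closes. C6-N3 drops to a single bond, and so does C8-C2. The finished ring has a double bond between N3 and N9, and C8 ends up with four carbon neighbours.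

The forecaster reasoned that the acetyl group would pull electron density away from C6. It expected the alkene of partner B to be electron-poor as well, given its conjugation with the propanoyl group. The forecaster argued that two such partners would offer only a weak orbital match. The forecaster thought that building a quaternary centre at C8 would also add to the cost. The forecaster assumed that ordering two molecules would put a further price in free energy on top of the electronic barrier. All of these costs were expected to land on the barrier above the complex of the two partners.

For the geometry, the forecaster expected C6-C8 to stay longer than N9-C2 at the saddle point. It reasoned that the methyl and acyl groups on C8 would keep the carbon-carbon contact back, and that the nitrogen would reach the open methylene freely. It expected both bonds to be partly formed in a central transition state.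

Now to the calculation, one item at a time. It locates a saddle point with a single imaginary frequency of 438i cm-1, and the path runs in one stage. Of the stretching of the two forming bonds in the imaginary mode, C6-C8 makes up 48%.

Next comes the height of the climb, and for that you need the convention. Unless something else is named, an energy here is a free energy (harmonic, 1 atm) at ωB97M-V/def2-TZVP on geometries from B3LYP-D3(BJ)/def2-SVP in the gas phase and a barrier is counted from the complex of the two partners. Start with the orbitals of the two partners: the gap from the HOMO of partner A to the LUMO of partner B at B3LYP-D3(BJ)/def2-SVP, 5.4 eV, is larger than the gap from the HOMO of partner B to the LUMO of partner A at B3LYP-D3(BJ)/def2-SVP, 4.7 eV. Then look at what the partners pay to reach the saddle point and what they get back. The electronic distortion energy of partner A at B3LYP-D3(BJ)/def2-SVP in the gas phase, 26.0 kcal/mol, is larger than that of partner B, 10.9 kcal/mol. Between the partners stands an electronic interaction energy of -24.6 kcal/mol between the two distorted partners at the transition state at B3LYP-D3(BJ)/def2-SVP in the gas phase.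

What you really want, though, is the free-energy barrier. Keeping the structures of the saddle point and of the minima on both sides as B3LYP-D3(BJ)/def2-SVP gave them, the barrier in free energy (harmonic, 1 atm) above the complex of the two partners in the gas phase is 24.2 kcal/mol at B3LYP-D3(BJ)/def2-SVP, 25.9 kcal/mol at B3LYP-D3(BJ)/def2-TZVP, 26.9 kcal/mol at M06-2X/6-311+G(d,p), 27.3 kcal/mol at ωB97X-D/6-311+G(d,p) and 26.9 kcal/mol at ωB97M-V/def2-TZVP. The blind forecast of 29.0 kcal/mol for the barrier in free energy (harmonic, 1 atm) above the complex of the two partners at ωB97M-V/def2-TZVP//B3LYP-D3(BJ)/def2-SVP in the gas phase turned out 2.1 kcal/mol too high. The step as a whole comes with a -17.2 kcal/mol reaction energy in free energy (harmonic, 1 atm) between the minima at the two ends of the path at ωB97M-V/def2-TZVP//B3LYP-D3(BJ)/def2-SVP in the gas phase.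

Turn now to the geometry of the saddle point. The optimised structure has a C6-C8 distance of 2.32 Å at the transition state. The forecast of 2.40 Å for C6-C8 turned out 0.08 Å too long, which counts as a hit. The nitrogen side of the ring comes in with an N9-C2 distance of 2.02 Å. The forecast of 2.20 Å for N9-C2 turned out 0.18 Å too long. For scale, look at a C6-C8 distance of 1.56 Å at the product end of the path and an N9-C2 distance of 1.48 Å.

One question remains, and it needs one more convention. The charges are IAO charges and the bond orders are of Wiberg's kind, in the IAO basis, at B3LYP-D3(BJ)/def2-SVP. Now, how far have the bonds come at the saddle point? The two new bonds show a C6-C8 bond order of 0.31 at the transition state and an N9-C2 bond order of 0.45. The bonds of the partners stand at a C6-N3 bond order of 1.23, a C8-C2 bond order of 1.43 and an N3-N9 bond order of 2.22. C6-C8 has covered 33% of the way to its product bond order, and N9-C2 has covered 45% of the way to its product bond order. The two forming bonds have made 39% of their change in bond order on average. The blind forecast that the transition state would be central does not hold: the saddle point is early.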